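The groups on the reacting atoms can be read straight off the drawing: `O=[C:1]=[CH:5]Cl.C1CO[CH:6]=[CH:9]C1>>O=[C:1]1[C@H:5](Cl)[C@H:9]2CCCO[C@@H:6]12`. The left-hand partner is chloroketene, `O=[C:1]=[CH:5]Cl`. C1 is its central carbon, with two neighbours only: the oxygen, held by a double bond, and C5, also held by a double bond. C5 carries one chlorine and one hydrogen. The other partner is the dihydropyran `[CH:9]1=[CH:6]OCCC1`, a six-membered ring with one oxygen in it and one carbon-carbon double bond, between C6 and C9. C6 sits directly on the ring oxygen and carries one hydrogen. C9 carries one hydrogen too, and its other neighbour is a methylene group; three methylene groups in a row lead from C9 back round to the ring oxygen. So one end of that ring double bond has an oxygen on it and the other end has plain carbon, while the ketene has an oxygen at one end and a chlorine at the other.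

Now the bookkeeping. Two bonds form in this step. C5-C9 forms and joins the chlorine-bearing carbon to the ring carbon that carries the methylene group. C1-C6 forms and joins the ketene's central carbon to the ring carbon that carries the oxygen. C1-C5 drops to a single bond, and C6-C9 drops to a single bond. The oxygen on C1 stays as a ketone, the chlorine stays on C5, and no atom leaves: everything in both partners ends up in the product. The product, `O=[C:1]1[C@H:5](Cl)[C@H:9]2CCCO[C@@H:6]12`, has a new four-membered ring made of C1, C5, C9 and C6, with the ketone carbon in it, fused to the six-membered ring through C6 and C9. As drawn it has three stereocentres, at C5, C9 and C6.

No structure was relaxed in a solvent: each number there rests on single points at the gas-phase geometries and is set against the gas phase; energies are electronic, at B3LYP-D3(BJ)/def2-SVP, the barrier counted from the complex of the two partners; 0.5 kcal/mol or less counts as about the same. For this step the calculation finds a barrier of 25.1 kcal/mol in the gas phase. For acetonitrile, the conductor-like model lowers the barrier by 6.6 kcal/mol; SMD lowers it by 6.9 kcal/mol. For toluene, the conductor-like model lowers the barrier by 3.4 kcal/mol; SMD lowers it by 3.4 kcal/mol. Acetonitrile leaves the barrier 3.2 kcal/mol below where toluene leaves it, both in the conductor-like model. By charge is meant the IAO charge. The labelled atoms are C1 and C5 of the ketene and C6 and C9 of the ring double bond: at these four carbons C5-C9 forms, C1-C6 forms, C1-C5 drops to a single bond and C6-C9 drops to a single bond. At the transition state the labelled atoms bear 0.35 e less charge, signs aside, than at the reactant end of the path. Take 100 steps computed alike whose labelled atoms bear over 0.10 e less charge, signs aside, at the transition state: acetonitrile in the conductor-like model lowers the barrier in 31 of them, leaves it about the same in 36 and raises it in 33; this step is among the 31 with the lower barrier; in SMD acetonitrile lowers this step's barrier.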